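Which bonds have to be made and broken, atom label by atom label, in `C[C:9]1=[C:4](c2ccc(C#N)cc2)[O:1][C:8](=[O:3])[C:5]1=[O:2]>>C[C:9]([C:4](c1ccc(C#N)cc1)=[O:1])=[C:5]=[O:2].[C-:8]#[O+:3]`?

As drawn, from left to right, this step is a loss of carbon monoxide from a furan-2,3-dione to an alpha-oxoketene.

What does the reactant hold? It has one five-membered ring, and the ring atoms in order are O1, C4, C9, C5 and C8. O1 is the ring oxygen, joined to C4 and C8. C4 and C9 share the one carbon-carbon double bond of the ring. C9 bears a methyl group. C4 bears a benzene ring with a cyano group para to the point of attachment. C5 and C8 are neighbouring carbonyl carbons: C5 carries O2 and C8 carries O3.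

Which bonds break? Two do: O1-C8 and C8-C5. Both are ring bonds and both end at C8, so the ring opens and C8 leaves with O3 attached. No bond forms between atoms that were apart in the reactant: every other change lies between atoms already bonded.

Which of those bonds change as drawn? O1-C4 rises to a double bond, C9-C4 drops to a single bond, and C5-C9 rises to a double bond. C8-O3, a double bond in the reactant, is a triple bond in the departing molecule, which has a formal negative charge on C8 and a formal positive charge on O3. No bond to the methyl group, the benzene ring or the cyano group changes as drawn.

What is new in the organic product? It has a ketone at C4 and, at C5, a ketene carbon between C9 and O2.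

Geometries from B3LYP-D3(BJ)/def2-SVP; on them electronic energies in the gas phase, barriers from the reactant at its lowest located minimum. This step's barrier is 35.6 kcal/mol at B3LYP/def2-SVP and 34.9 kcal/mol at B3LYP-D3(BJ)/def2-SVP: it moves by -0.7 kcal/mol. Of its class 219 steps are computed alike: for them that move has a median of -0.5 kcal/mol, and eight of ten lie between -1.0 kcal/mol and -0.2 kcal/mol: this step lies inside that span. Between B3LYP/def2-SVP and B3LYP-D3(BJ)/def2-SVP the class's median move is small, -0.5 kcal/mol: on a next step of this class computed alike it is the allowance that counts: 0.5 kcal/mol around the barrier at B3LYP/def2-SVP with the median added, as in eight of ten or more of these steps. For this step too the sum came within the allowance: 35.1 kcal/mol, 0.2 kcal/mol from its barrier at B3LYP-D3(BJ)/def2-SVP.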